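`[H]/N=[C:9](\N)[C:5](=[O:3])/[C:7](N)=N\O`

Reading the drawing: the reactant is an open chain of three carbons with a carbonyl carbon, C5, in the middle, and O3 is its double-bonded oxygen. One neighbour, C9, bears an amino group and an imine nitrogen carrying one hydrogen. The other neighbour, C7, bears an amino group and an oxime nitrogen, double-bonded to C7 and carrying a hydroxyl group. The step as drawn: `[H]/N=[C:9](\N)[C:5](=[O:3])/[C:7](N)=N\O>>[O+:3]#[C-:5].[H]/N=[C:9](N)/[C:7](N)=N\O`. The steps classed with this one are steps that start from one molecule, taken from two public data sets and computed anew; they share one pattern of bonds with it: a carbon-carbon bond forms, two carbon-carbon bonds break and a carbon-oxygen double bond becomes a triple bond. The class takes in which changing bonds share an atom and leaves out all else in a structure; in size the members go up to 10 non-hydrogen atoms. One molecule stands on the left, and C7 and C9 are each joined to C5 by a single bond, with no bond between them. C5 is an atom of three of the four bonds that change. C5-C7 breaks and C5-C9 breaks, and C5 departs with O3 as carbon monoxide. C5-O3 rises to a triple bond, drawn with a formal positive charge on O3 and a formal negative charge on C5. C7-C9 forms, a new single bond between the two carbons that flanked C5. In the other product, C9 and C7 each bear the other where C5 stood. At the saddle point, three of the four labelled atoms form a ring and the fourth lies outside it. On geometries from B3LYP-D3(BJ)/def2-SVP throughout: electronic energies in the gas phase, with barriers from the minimum at the reactant end of the path. 76.3 kcal/mol at M06-2X/def2-TZVP, 76.7 kcal/mol at ωB97M-V/def2-TZVP: this step's barrier moves by +0.4 kcal/mol between the two. The class's own record, 37 steps computed alike: a median move of +1.3 kcal/mol, eight of ten from 0.0 kcal/mol to +2.0 kcal/mol: this step lies inside that span. For a next step computed alike expect the barrier at ωB97M-V/def2-TZVP within 1.3 kcal/mol of its barrier at M06-2X/def2-TZVP plus the class's median: the sum lay that near in eight of ten or more of the steps counted. Left as it stands, this step's 76.3 kcal/mol at M06-2X/def2-TZVP lies 0.4 kcal/mol from its barrier at ωB97M-V/def2-TZVP; the sum with the median, 77.6 kcal/mol, is 0.9 kcal/mol off, within the allowance; on this step the median added makes the miss larger, not smaller. This step is one of the 37 steps counted.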